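Five atoms make up the ring in which the bonds change, in the reaction drawn as `[CH:4]#[N+:5][NH-:3].CC(=O)OC[C:7]1=[CH:6]CCCC1>>CC(=O)OC[C@:7]12CCCC[C@H:6]1[CH:4]=[N:5][NH:3]2`. Three of them, C4, N5 and N3, belong to `[CH:4]#[N+:5][NH-:3]`, with C4 and N3 at its two ends. The other two, C6 and C7, are the carbons of the double bond in the six-membered ring of `CC(=O)OC[C:7]1=[CH:6]CCCC1`. Two bonds form, C4-C6 and N3-C7, and C6-C7 drops to a single bond. The drawn product, `CC(=O)OC[C@:7]12CCCC[C@H:6]1[CH:4]=[N:5][NH:3]2`, has a new five-membered ring with a double bond between C4 and N5 and a single bond between N5 and N3.

The second reaction uses `CCC[C:7]1=[CH:6]CCCC1`, with a propyl group on C7 in place of the acetoxymethyl group; the rest of the structure is identical. Both groups reach C7 through a methylene carbon, and beyond it the acetoxymethyl group continues to an ester oxygen and the propyl group to an ethyl chain. C7 receives a new bond, so the group that varies stands directly on a reacting atom, while C6 carries only a hydrogen. What does this exchange do to the barrier, and what happens to each new bond at the transition state?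

Unless something else is named, an energy here is an electronic energy at ωB97M-V/def2-TZVP on geometries from B3LYP-D3(BJ)/def2-SVP in the gas phase and a barrier is counted from the separated molecules. In the calculation, going from the acetoxymethyl member to the propyl member raises the barrier in electronic energy above the separated molecules at ωB97M-V/def2-TZVP//B3LYP-D3(BJ)/def2-SVP in the gas phase by 2.4 kcal/mol, from 9.1 kcal/mol to 11.5 kcal/mol.

The bond to examine next is N3-C7, which closes on the carbon bearing the varied group. In the optimised structures, N3-C7 at the transition state of the acetoxymethyl member, 2.37 Å, is shorter than that bond at the transition state of the propyl member, 2.53 Å. Then comes C4-C6, at the opposite side of the ring of reacting atoms: C4-C6 at the transition state of the propyl member, 2.19 Å, is shorter than that bond at the transition state of the acetoxymethyl member, 2.27 Å.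

The bond orders are of Wiberg's kind, in the IAO basis, at B3LYP-D3(BJ)/def2-SVP. How far have the two forming bonds come? Here the mean share of their change in bond order that the two forming bonds have made at the transition state of the acetoxymethyl member, 27%, and that at the transition state of the propyl member, 26%, are about the same, and the transition state is early in both members. How evenly do they change? The computed values say that the synchronicity at the transition state of the propyl member, 0.80, is smaller than that at the transition state of the acetoxymethyl member, 0.90.

At the end of the step, the reaction energy in electronic energy between the separate, relaxed molecules of the two sides at ωB97M-V/def2-TZVP//B3LYP-D3(BJ)/def2-SVP in the gas phase for the acetoxymethyl member, -68.2 kcal/mol, and that for the propyl member, -67.3 kcal/mol, are about the same. With the energies of the geometry method, the barrier in electronic energy above the separated molecules at B3LYP-D3(BJ)/def2-SVP in the gas phase for the propyl member, 7.4 kcal/mol, is higher than that for the acetoxymethyl member, 4.0 kcal/mol.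

Which distance at the transition state goes with the barrier in this pair?

In this pair the lower barrier in electronic energy above the separated molecules at ωB97M-V/def2-TZVP//B3LYP-D3(BJ)/def2-SVP in the gas phase goes with the shorter N3-C7 distance at the transition state.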